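`COC(=O)[N-:7]/[N+:9](C)=[N:4]/C.FC[C:1]#[CH:5]>>COC(=O)[N:7]1[N:9](C)[N:4](C)[C:1](CF)=[CH:5]1`

`C/[N:4]=[N+:9](\C)[N-:7]C(=O)C(F)(F)F.FC[C:1]#[CH:5]>>C[N:4]1[N:9](C)[N:7](C(=O)C(F)(F)F)[CH:5]=[C:1]1CF`

The two reactions shown share their class: either one, taken from left to right as drawn, is a 1,3-dipolar cycloaddition of an azimine to an alkyne.

One thing differs between the two: the methoxycarbonyl member carries a methoxycarbonyl group on N7 of the azimine, and the trifluoroacetyl member carries a trifluoroacetyl group on that same atom. Left-hand side, either member: two separate molecules. One is the azimine, a chain of three nitrogens running N4, N9, N7, with a methyl group on N4 and another on N9, a double bond between N4 and N9, a formal plus on N9 and a formal minus on N7. The other is the alkyne, with a fluoromethyl group on C1 and a hydrogen on C5. Right-hand side: one molecule, a ring of five atoms running N7, N9, N4, C1, C5 and back to N7, with no formal charges left. New on the right are two bonds, N4-C1 and N7-C5. Nothing is cut: every pair of atoms joined on the left is still joined on the right. What goes is bond multiplicity: N4-N9 drops to a single bond, and C1-C5, triple on the left, is a double bond on the right. Now the varied group. It is bonded through its carbonyl carbon directly to N7 on both sides, so it sits on an atom whose bonds change: on the left on the formally negative end of the chain, on the right on the ring nitrogen that holds the new N7-C5 bond. N7 stands two ring bonds from N4 and two from C1, the ends of the other new bond.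

Neither the kind of energy nor the medium changes: each number is an electronic reaction energy in the gas phase; lower means more negative or less positive, and a lower member is named only where the two differ by more than 1.0 kcal/mol; structures are not part of the comparison: reactants and products are those optimised at B3LYP-D3(BJ)/def2-SVP for both levels; both reaction energies are defined alike: the difference between the separate, relaxed molecules of the two sides, with the left-hand side subtracted. The methoxycarbonyl member's reaction energy at M06-2X/def2-TZVP amounts to -63.3 kcal/mol, the trifluoroacetyl member's to -60.5 kcal/mol; the methoxycarbonyl member's reaction energy is the lower of the two, by 2.8 kcal/mol. The methoxycarbonyl member has a reaction energy of -65.0 kcal/mol at ωB97M-V/def2-TZVP, the trifluoroacetyl member one of -62.8 kcal/mol: the methoxycarbonyl member is lower in reaction energy by 2.2 kcal/mol. The difference, the trifluoroacetyl member's reaction energy less the methoxycarbonyl member's, is what a formal exchange would cost or give: the trifluoroacetyl member's reaction forwards together with the methoxycarbonyl member's backwards. Putting ωB97M-V/def2-TZVP in place of M06-2X/def2-TZVP shifts the methoxycarbonyl member's reaction energy by -1.7 kcal/mol and the trifluoroacetyl member's by -2.3 kcal/mol; the difference reads +2.8 kcal/mol at M06-2X/def2-TZVP and +2.2 kcal/mol at ωB97M-V/def2-TZVP and so changes by 0.6 kcal/mol. For this class the count runs over 590 pairs, which draw on 390 reactions: a reaction energy shifts by 2.8 kcal/mol in the median, a difference by 0.3 kcal/mol (sizes only); eight in ten differences change by 0.7 kcal/mol at most; a lower member can be named at M06-2X/def2-TZVP in 488 pairs: at ωB97M-V/def2-TZVP the same member is lower in 459, the other in none, and the call is too close in 29; the pairs counted for the class include this pair. On a further pair from this class, take the difference at ωB97M-V/def2-TZVP to be its value at M06-2X/def2-TZVP: within 0.7 kcal/mol of that value eight times out of ten; in 459 of the 488 ranked pairs the lower member stays the same; for a single reaction energy the median shift is 2.8 kcal/mol: at least twice a difference's 0.3 kcal/mol; the accuracy of either level is not what these counts test. In this pair the difference changes by 0.6 kcal/mol, within the rule's 0.7 kcal/mol; at M06-2X/def2-TZVP as at ωB97M-V/def2-TZVP, the lower reaction energy belongs to the methoxycarbonyl member.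

How often such an estimate holds was counted on some computed cases of the class; for further cases it may hold less often.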